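Two bonds have to be made in `COC(=O)C[N:4]=[N+:3]=[N-:7].C[C:5](C=O)=[CH2:9]>>COC(=O)C[N:4]1[N:3]=[N:7][CH2:9][C@:5]1(C)C=O`: N4-C5 and N7-C9. And what has to be broken? Read the two sides and you find no bond lost outright: C5-C9 drops to a single bond, and N4-N3 drops to a single bond. The step drawn here, read from left to right, is a 1,3-dipolar cycloaddition of an azide to an alkene.

Now walk through the atoms with me. N4 carries the chain with the ester group, N3 stands in the middle of the azide, and N7 is its terminal nitrogen. On the alkene, C5 carries a methyl group and the aldehyde group, and C9 is the methylene end. So N4 ends up on the substituted carbon and N7 on the methylene end. In the product as drawn, N4, N3, N7, C9 and C5 make a ring of five atoms.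

Where does the calculation come in? The saddle point and the minima on both sides were optimised at B3LYP-D3(BJ)/def2-SVP, and each other level you will meet is a single point on those geometries. At the saddle point the reacting atoms form a ring of five atoms, and the shape is s-trans: the non-reacting carbonyl group on C5 has its oxygen on the side of its bond to C5 away from the double bond C5-C9.

Two questions stand open. How high is the barrier to this step? And how far does that number differ from one level to another? What follows is electronic energy at B3LYP-D3(BJ)/def2-SVP in the gas phase, with each barrier counted from the separated molecules, wherever nothing else is named.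

Take the shifts before the barriers. To begin, in electronic energy in the gas phase, the change from B3LYP-D3(BJ)/def2-SVP to B3LYP/def2-SVP//B3LYP-D3(BJ)/def2-SVP raises the barrier, counted from the separated molecules, by 8.7 kcal/mol. Now a pair of levels with one functional and two basis sets. On one side of the pair, in electronic energy in the gas phase, the change from B3LYP-D3(BJ)/def2-SVP to M06-2X/6-311+G(d,p)//B3LYP-D3(BJ)/def2-SVP raises the barrier, counted from the separated molecules, by 5.4 kcal/mol. On the other side, in electronic energy in the gas phase, the change from B3LYP-D3(BJ)/def2-SVP to M06-2X/6-31G(d)//B3LYP-D3(BJ)/def2-SVP raises the barrier, counted from the separated molecules, by 3.3 kcal/mol. Then comes another name: in electronic energy in the gas phase, the change from B3LYP-D3(BJ)/def2-SVP to PBE0-D3(BJ)/def2-SVP//B3LYP-D3(BJ)/def2-SVP moves the barrier, counted from the separated molecules, by 0.3 kcal/mol: the two values count as about the same. To close the round, in electronic energy in the gas phase, the change from B3LYP-D3(BJ)/def2-SVP to ωB97M-V/def2-TZVP//B3LYP-D3(BJ)/def2-SVP raises the barrier, counted from the separated molecules, by 6.7 kcal/mol.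

With the shifts in hand, what are the barriers themselves? Level after level on the same structures (the saddle point and the minima on both sides, from B3LYP-D3(BJ)/def2-SVP), the barrier in electronic energy above the separated molecules in the gas phase reads 9.3 kcal/mol at B3LYP-D3(BJ)/def2-SVP, 18.0 kcal/mol at B3LYP/def2-SVP, 14.7 kcal/mol at M06-2X/6-311+G(d,p), 12.6 kcal/mol at M06-2X/6-31G(d), 9.0 kcal/mol at PBE0-D3(BJ)/def2-SVP and 16.0 kcal/mol at ωB97M-V/def2-TZVP.

And the two ends of the path, what lies between them? The calculation gives a reaction energy of -25.8 kcal/mol in electronic energy between the separate, relaxed molecules of the two sides at B3LYP-D3(BJ)/def2-SVP in the gas phase. Next comes a reaction energy of -17.8 kcal/mol in electronic energy between the separate, relaxed molecules of the two sides at B3LYP/def2-SVP//B3LYP-D3(BJ)/def2-SVP in the gas phase. The pair with one functional brings a reaction energy of -30.0 kcal/mol in electronic energy between the separate, relaxed molecules of the two sides at M06-2X/6-311+G(d,p)//B3LYP-D3(BJ)/def2-SVP in the gas phase, and beside it a reaction energy of -33.3 kcal/mol in electronic energy between the separate, relaxed molecules of the two sides at M06-2X/6-31G(d)//B3LYP-D3(BJ)/def2-SVP in the gas phase. You then have a reaction energy of -33.4 kcal/mol in electronic energy between the separate, relaxed molecules of the two sides at PBE0-D3(BJ)/def2-SVP//B3LYP-D3(BJ)/def2-SVP in the gas phase, and with it a reaction energy of -29.0 kcal/mol in electronic energy between the separate, relaxed molecules of the two sides at ωB97M-V/def2-TZVP//B3LYP-D3(BJ)/def2-SVP in the gas phase.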